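`C[C:3](=[CH2:6])[CH2:2][O:9][C:1](C(F)(F)F)=[NH:8]`

The ring of atoms in which the bonds change has six members at the saddle point of this step: C1, O9, C2, C3, C6 and N8, in that sequence around the ring, and its shape there is a chair. The starting molecule, `[CH2:6]=[C:3](C)[CH2:2][O:9][C:1](=[NH:8])C(F)(F)F`, carries a trifluoromethyl group on C1, which is bonded to O9 and doubly bonded to N8; O9 is joined through C2 to C3, which bears a methyl group and a double bond to C6. On the way to `[CH2:2]=[C:3](C)[CH2:6][NH:8][C:1](=[O:9])C(F)(F)F`, N8-C6 forms and O9-C2 breaks. In the same step C1-O9 rises to a double bond and N8-C1 drops to a single bond, while C2-C3 rises to a double bond and C3-C6 drops to a single bond. The nitrogen thus ends up on the methylene end C6, and the oxygen stays on C1 as a carbonyl oxygen.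

The saddle point and the minima on both sides were optimised at B3LYP-D3(BJ)/def2-SVP; M06-2X/6-31G(d) and M06-2X/def2-TZVP are single points on those geometries. What does each of these two levels do to the barrier of this one saddle point? How high is the barrier at each level, and what reaction energy stands beside it? Throughout, barriers are counted from the reactant at its lowest located minimum; unless something else is named they are given in electronic energy, in the gas phase, at B3LYP-D3(BJ)/def2-SVP.

Taking the first of the two single-point levels, set against B3LYP-D3(BJ)/def2-SVP, M06-2X/6-31G(d)//B3LYP-D3(BJ)/def2-SVP raises the barrier, counted from the reactant at its lowest located minimum, by 6.6 kcal/mol, both in electronic energy in the gas phase. Taking the second, set against B3LYP-D3(BJ)/def2-SVP, M06-2X/def2-TZVP//B3LYP-D3(BJ)/def2-SVP raises the barrier, counted from the reactant at its lowest located minimum, by 6.3 kcal/mol, both in electronic energy in the gas phase. As for the barriers themselves, the barrier in electronic energy above the reactant at its lowest located minimum in the gas phase, always with the saddle point and the minima on both sides as optimised at B3LYP-D3(BJ)/def2-SVP, comes to 32.8 kcal/mol at B3LYP-D3(BJ)/def2-SVP, 39.4 kcal/mol at M06-2X/6-31G(d) and 39.1 kcal/mol at M06-2X/def2-TZVP.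

The two sides of the step stand apart in the calculation by a -19.6 kcal/mol reaction energy in electronic energy between the separate, relaxed molecules of the two sides at B3LYP-D3(BJ)/def2-SVP in the gas phase. The first single-point level gives a -16.7 kcal/mol reaction energy in electronic energy between the separate, relaxed molecules of the two sides at M06-2X/6-31G(d)//B3LYP-D3(BJ)/def2-SVP in the gas phase. The second gives a -16.7 kcal/mol reaction energy in electronic energy between the separate, relaxed molecules of the two sides at M06-2X/def2-TZVP//B3LYP-D3(BJ)/def2-SVP in the gas phase.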